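`CO[C@@H:3]1[CH:2]=[C:7](c2ccoc2)[C:1]1=O`

Bonds to keep track of, by label: C1-C3, C1-C7, C2-C3 and C7-C2, all four in `CO[C@@H:3]1[CH:2]=[C:7](c2ccoc2)[C:1]1=O>>CO/[CH:3]=[CH:2]\[C:7](c1ccoc1)=[C:1]=O`.

As drawn, from left to right, this step is an electrocyclic ring opening of a cyclobutenone to a vinylketene.

Note to self: go through the reactant atom by atom and get the drawing straight. The four-membered ring is all carbon, and it carries a ketone and one ring double bond. Walking round it from the carbonyl: C1 holds the ketone oxygen and is bonded to C7 and to C3. C7 is doubly bonded to C2 and bears the furan ring, attached through a furan carbon that is not next to the furan oxygen. C2 carries a hydrogen and has C7 and C3 as its ring neighbours. C3 is the saturated ring carbon: it bears a hydrogen and the methoxy group, it is bonded to C2 and to C1, and it is the one stereocentre drawn in the reactant. So the two substituents stand on the two ring atoms flanking the carbonyl carbon: the methoxy group on C3, the furan ring on C7. The methoxy carbon C3 and the carbonyl carbon C1 are the two ends of the bond that goes.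

Now the changes. C1-C3 breaks. That is the one bond lost, and no new atom pair gets joined: every bond of the product links atoms already bonded in the reactant. C1-C7 rises to a double bond. C2-C3 rises to a double bond. C7-C2 drops to a single bond. Every bond of the reactant's ring is therefore involved, one breaking and three changing order.

Reading the product along its chain: C3 with its hydrogen and the methoxy group, then C2 with its hydrogen, then C7 with the furan ring, then C1 with its oxygen. C1 now has two neighbours, C7 and the oxygen, with a double bond to each as drawn, and that is the ketene end. The stereocentre at C3 is gone, and the new C2-C3 double bond is drawn with a fixed geometry. The furan ring and the methoxy group are drawn the same on both sides, each on the same carbon as in the reactant.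

How far a bond has come means the share that it has made of its change in Wiberg bond order between the path's two ends; energies are electronic, at B3LYP-D3(BJ)/def2-SVP, in the gas phase, counted from the minimum at the reactant end of the path.

This step's barrier is 32.4 kcal/mol and its reaction energy -0.8 kcal/mol.

The saddle point has C1-C3 at 2.13 Å (bond order 0.40).

56%: so far the breaking bond has come at the saddle point; over 632 steps of the class, computed alike, the median is 59%, and the middle eight tenths run from 56% to 63%: this step lies at the lower edge of that span, within a point of its end.

Halved at the median of their reaction energies, -1.5 kcal/mol, these steps show a median of 58% at the saddle points of the half with the lower reaction energies and of 60% in the other half: in this class the bonds have come less far at the saddle points of the steps with the lower reaction energies; this step is of the half with the higher reaction energies.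

Its class beside two others computed alike, in the order of their median reaction energies; each gives that median and the median of how far the bonds have come at the saddle points: 165 steps of the kind a Curtius rearrangement: -47.7 kcal/mol, 35%; 251 steps of the kind a [2+2] cycloaddition of two ketenes to a 4-alkylidene beta-lactone (the diketene type): -30.8 kcal/mol, 33%; this step's own class, 632 steps: -1.5 kcal/mol, 59%.

A next step of this step's class has 4 points to allow for around the class's median: eight of ten or more of its steps keep within that; less far the lower that next step's reaction energy. At the more reliable ωB97M-V/def2-TZVP the median reaction energy for the Curtius rearrangement would be about -56 kcal/mol in place of -47.7 kcal/mol.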